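As drawn, the reactant `[H]/[N:4]=[C:2](\C)C(C)[CH:6](N)[OH:3]` carries two functional carbons separated by one methyl-bearing carbon. C2 is the imine carbon: it holds a methyl group and is doubly bonded to N4, which has one hydrogen. C6 holds four different things: an amino group, the hydrogen H6, the hydroxyl oxygen O3 and the link to the central carbon. O3 in turn carries H3. The product `C[CH:2]([NH2:4])C(C)[C:6](N)=[O:3]` has a primary amine at C2 and a primary amide at C6.

Reading one structure against the other gives the list of changes. C6-H6 breaks and C2-H6 forms, so H6 passes from carbon to carbon. O3-H3 breaks and N4-H3 forms, so H3 passes from oxygen to nitrogen. C6-O3 rises to a double bond, and C2-N4 drops to a single bond. At the saddle point the reacting atoms form a ring of six atoms: C2, N4, H3, O3, C6 and H6. The labelled reaction is `[H]/[N:4]=[C:2](\C)C(C)[CH:6](N)[OH:3]>>CC([CH:2](C)[NH2:4])[C:6](N)=[O:3]`.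

Two hydrogens are thus handed across within a single molecule, and the quantity of interest is the height of the saddle point. For the energies that follow, the level is B3LYP-D3(BJ)/def2-SVP in the gas phase and the energies are given in electronic energy, unless something else is named; a barrier is counted from the minimum at the reactant end of the path. The saddle point and the minima on both sides were optimised there; the remaining two levels are single points on those structures.

How far does the number depend on the level chosen for the energy? What does leaving out the dispersion term do, and what does the change to another functional with another basis set do?

The shifts come ahead of the barriers themselves. For the level without the dispersion term, in electronic energy in the gas phase, the change from B3LYP-D3(BJ)/def2-SVP to B3LYP/def2-SVP//B3LYP-D3(BJ)/def2-SVP raises the barrier, counted from the minimum at the reactant end of the path, by 1.1 kcal/mol. For the third level, in electronic energy in the gas phase, the change from B3LYP-D3(BJ)/def2-SVP to M06-2X/def2-TZVP//B3LYP-D3(BJ)/def2-SVP raises the barrier, counted from the minimum at the reactant end of the path, by 7.0 kcal/mol.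

These statements concern this one saddle point and these three levels only, and they carry no ranking of the levels. As for the barriers in the same order of levels, the barrier in electronic energy above the minimum at the reactant end of the path in the gas phase, always with the saddle point and the minima on both sides as optimised at B3LYP-D3(BJ)/def2-SVP, comes to 47.3 kcal/mol at B3LYP-D3(BJ)/def2-SVP, 48.3 kcal/mol at B3LYP/def2-SVP and 54.3 kcal/mol at M06-2X/def2-TZVP.

The other quantity that a paper quotes for such a step is the energy difference between its two ends. At the geometry's own level the computed result is a reaction energy of -17.9 kcal/mol in electronic energy between the minima at the two ends of the path at B3LYP-D3(BJ)/def2-SVP in the gas phase. The second level yields a reaction energy of -17.8 kcal/mol in electronic energy between the minima at the two ends of the path at B3LYP/def2-SVP//B3LYP-D3(BJ)/def2-SVP in the gas phase. From the third level comes a reaction energy of -16.3 kcal/mol in electronic energy between the minima at the two ends of the path at M06-2X/def2-TZVP//B3LYP-D3(BJ)/def2-SVP in the gas phase.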